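`CC(=O)[C:2]([CH:4]=[CH2:1])=[CH2:5].Clc1ccccc1[CH:7]=[O:8]`

The one position that changes in this set is C2 of a diene, and four groups are tried on it: acetyl, formyl, fluoro and chloro. The dienes are `C=CC(=C)C(C)=O`, `C=CC(=C)C=O`, `C=CC(=C)F` and `C=CC(=C)Cl`, and each meets the same aldehyde, `O=Cc1ccccc1Cl`. With atom labels, the acetyl member is drawn as `CC(=O)[C:2]([CH:4]=[CH2:1])=[CH2:5].Clc1ccccc1[CH:7]=[O:8]>>CC(=O)[C:2]1=[CH:4][CH2:1][C@H:7](c2ccccc2Cl)[O:8][CH2:5]1`.

Every member does the same job. C1, the open end of the vinyl arm, bonds to the aldehyde carbon C7. C5, the methylene end on C2, bonds to the aldehyde oxygen O8. Two bonds form, C1-C7 and C5-O8, and they close a ring of six atoms: C1, C4, C2, C5, O8 and C7. As drawn, C7-O8 drops to a single bond, C1-C4 and C2-C5 each drop to a single bond, and C4-C2 rises to a double bond. The product is therefore a ring holding one oxygen and one carbon-carbon double bond, with the chlorinated benzene ring hanging on C7.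

The varied group touches neither forming bond directly. It sits on C2, which is bonded to both C4 and C5, and C1 is reached through C4. In the product it stands on the ring double bond, still at C2.

As drawn, the members fall into two pairs. The acetyl and formyl members hang a carbonyl carbon on C2, and that carbonyl stays untouched through the reaction. The fluoro and chloro members put a halogen atom straight on C2. Across both pairs the reacting atoms form a ring of six atoms at the transition state, and C5 is the carbon that takes up the oxygen.

Anyone planning this ring closure has plain questions. How high is the climb for each group? Do the two pairs stay apart? What else changes from one member to the next alongside the climb?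

One note on the energies: unless something else is named, an energy here is an electronic energy at ωB97M-V/def2-TZVP on geometries from B3LYP-D3(BJ)/def2-SVP in the gas phase and a barrier is counted from the separated molecules. For the four dienes with the aldehyde, in rising order of the barrier in electronic energy above the separated molecules at ωB97M-V/def2-TZVP//B3LYP-D3(BJ)/def2-SVP in the gas phase: the acetyl member, 19.7 kcal/mol; the formyl member, 21.5 kcal/mol; the chloro member, 26.7 kcal/mol; the fluoro member, 28.8 kcal/mol. The spread across the set is a range of 9.1 kcal/mol between the lowest and the highest value of the barrier in electronic energy above the separated molecules at ωB97M-V/def2-TZVP//B3LYP-D3(BJ)/def2-SVP in the gas phase in the series.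

Now the whole trip, from the separated molecules to the finished ring. In rising order of the reaction energy in electronic energy between the separate, relaxed molecules of the two sides at ωB97M-V/def2-TZVP//B3LYP-D3(BJ)/def2-SVP in the gas phase: the acetyl member, -31.9 kcal/mol; the formyl member, -30.5 kcal/mol; the chloro member, -27.2 kcal/mol; the fluoro member, -25.1 kcal/mol. Does the reaction energy go along with the barrier here?

Among the four members, the reaction energy between the separate, relaxed molecules of the two sides rises with the barrier in electronic energy above the separated molecules at ωB97M-V/def2-TZVP//B3LYP-D3(BJ)/def2-SVP in the gas phase.

Now a note on terms: bond orders are Wiberg bond orders in the IAO basis and charges are IAO charges, at B3LYP-D3(BJ)/def2-SVP. How far have C1-C7 and C5-O8 come at the top of the climb? The transition state is central in all four members. For the carbonyl pair, the two forming bonds have made 43% of their change in bond order on average at the transition state of the acetyl member, and the two forming bonds have made 43% of their change in bond order on average at the transition state of the formyl member. For the halogen pair, the two forming bonds have made 43% of their change in bond order on average at the transition state of the chloro member, and the two forming bonds have made 44% of their change in bond order on average at the transition state of the fluoro member.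

How evenly do the two new bonds change? The carbonyl pair has a synchronicity of 0.93 at the transition state of the acetyl member and a synchronicity of 0.87 at the transition state of the formyl member. The halogen pair has a synchronicity of 0.98 at the transition state of the chloro member and a synchronicity of 0.99 at the transition state of the fluoro member. Within that pair, C5-O8 and C1-C7 are about equally far along at the transition state of the chloro member, and C1-C7 and C5-O8 are about equally far along at the transition state of the fluoro member.

Now the charge on C5, the methylene carbon that bonds to O8. The calculation puts a charge of -0.10 e on C5 at the transition state of the acetyl member and a charge of -0.09 e on C5 at the transition state of the formyl member. Alongside them stand a charge of -0.12 e on C5 at the transition state of the chloro member and a charge of -0.16 e on C5 at the transition state of the fluoro member. Does the charge on C5 go along with the barrier here?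

Among the four members, in every pair that differs in both, the lower barrier in electronic energy above the separated molecules at ωB97M-V/def2-TZVP//B3LYP-D3(BJ)/def2-SVP in the gas phase goes with the less negative charge on C5 at the transition state; in two further pairs the barrier differs though that charge does not.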